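Start with what a chemist sees on the page. In `C[CH:9](C)[CH3:3]` the central carbon C9 bears two methyl groups besides the methyl carbon C3, along with the hydrogen H9, and C3 bears the hydrogen H3. In `N/[CH:2]=[CH:5]/N` a double bond joins C2 and C5, and each of these two carbons carries an amino group and one hydrogen. The step hands two hydrogens across from one molecule to the other: H9 goes from C9 to C5, and H3 goes from C3 to C2. So C9-H9 and C3-H3 break, while H9-C5 and H3-C2 form. C9-C3 rises to a double bond and C5-C2 drops to a single bond. What comes out is `[CH2:3]=[C:9](C)C`, with its two methyl groups still on C9, and `N[CH2:2][CH2:5]N`, where C2 and C5 each keep their amino group.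

At the saddle point the reacting atoms form a ring of six atoms: H9, C9, C3, H3, C2 and C5. The saddle point and the minima on both sides were optimised at B3LYP-D3(BJ)/def2-SVP, and the other levels are single points on those geometries. How high is the barrier for this double hydrogen transfer, and how far does the number differ from one level to the next?

Energies are given in electronic energy at B3LYP-D3(BJ)/def2-SVP in the gas phase, unless something else is named, and a barrier is counted from the separated molecules. Take the dispersion term to begin with. At B3LYP-D3(BJ)/def2-SVP, in electronic energy, the D3(BJ) dispersion term lowers the barrier, counted from the separated molecules, by 6.4 kcal/mol. Now for the remaining level. Set against B3LYP-D3(BJ)/def2-SVP, ωB97M-V/def2-TZVP//B3LYP-D3(BJ)/def2-SVP raises the barrier, counted from the separated molecules, by 7.4 kcal/mol, both in electronic energy in the gas phase.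

With those shifts stated, here are the barriers themselves. On the geometries optimised at B3LYP-D3(BJ)/def2-SVP, the saddle point's and those of the minima on both sides, the barrier in electronic energy above the separated molecules in the gas phase comes to 49.2 kcal/mol at B3LYP-D3(BJ)/def2-SVP, 55.5 kcal/mol at B3LYP/def2-SVP and 56.6 kcal/mol at ωB97M-V/def2-TZVP.

What about the two sides of the equation, the starting pair against the product pair? The step comes with a 5.3 kcal/mol reaction energy in electronic energy between the separate, relaxed molecules of the two sides at B3LYP-D3(BJ)/def2-SVP in the gas phase. Next in the same order stands a 5.5 kcal/mol reaction energy in electronic energy between the separate, relaxed molecules of the two sides at B3LYP/def2-SVP//B3LYP-D3(BJ)/def2-SVP in the gas phase. Last comes a 3.0 kcal/mol reaction energy in electronic energy between the separate, relaxed molecules of the two sides at ωB97M-V/def2-TZVP//B3LYP-D3(BJ)/def2-SVP in the gas phase.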